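Question: for the step `Fc1ccc([C:7]#[N+:6][CH2-:2])cc1.C/[CH:9]=[CH:1]\CC#N>>C[C@H:9]1[C:7](c2ccc(F)cc2)=[N:6][CH2:2][C@H:1]1CC#N`, how high is the barrier, how long are the two forming bonds at the transition state, and where on the path does that transition state lie?

The forecaster could see the structures, the bonds that change, the level, the medium and what was asked, and it could see no number of the calculation. The step drawn here, read from left to right, is a 1,3-dipolar cycloaddition of a nitrile ylide to an alkene. Partner A is `[CH2-:2][N+:6]#[C:7]c1ccc(F)cc1`, which bears C2, N6 and C7, and partner B is `C/[CH:9]=[CH:1]\CC#N`, which bears C1 and C9. C2 is the methylene end of partner A, C7 is the carbon that carries the fluorophenyl ring, and N6 joins the two. In partner B the double bond joins C9, which carries a methyl group, to C1, which carries a cyanomethyl group. The cyano group stands one methylene away from that double bond. The bonds that form are C7-C9 and C2-C1. The drawn product holds a five-membered ring with one nitrogen, and a carbon-nitrogen double bond lies inside that ring. The methyl group and the cyanomethyl group sit on neighbouring ring carbons of the product.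

From these structures the forecaster reasoned that the methylene end C2 would be the most nucleophilic site of the dipole, which is probably a mistake, as in a nitrile ylide of this kind that site is usually the other end, C7. It reasoned that the cyanomethyl group should make C1 slightly more electrophilic by inductive pull (probably also a mistake, as that pull tends to make the far carbon, C9, the more electrophilic one), and that C2 should reach toward C1. The forecaster expected C2-C1 to be the more advanced bond at the transition state. On those premises the forecaster judged C7-C9 to be electronically less matched, and it expected that bond to stay the longer of the two. The forecaster reasoned that turning two pi systems into two sigma bonds and a stable ring should release a great deal of energy. It argued that the reactive dipole should lower the barrier, and it argued that the unactivated alkene should raise it again. The forecaster expected the transition state to lie early on the path, with both forming bonds still long.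

Now the calculation, beginning with the geometry. The path runs in one stage, and the saddle point carries a single imaginary frequency of 331i cm-1. The optimised structure has C7-C9 measuring 2.35 Å at the transition state. The forecast of 2.45 Å for C7-C9 turned out 0.10 Å too long, which counts as a hit. The same structure has C2-C1 measuring 2.55 Å. The forecast of 2.22 Å for C2-C1 turned out 0.33 Å too short. Side by side, C7-C9 at the transition state, 2.35 Å, is shorter than C2-C1, 2.55 Å. The forecast that C7-C9 would stay the longer of the two does not hold. The path then reaches C7-C9 measuring 1.53 Å at the product end of the path and C2-C1 measuring 1.55 Å.

The bond orders are of Wiberg's kind, in the IAO basis and the charges are IAO charges, at B3LYP-D3(BJ)/def2-SVP. The optimised structure shows C7-C9 with a bond order of 0.26 at the transition state and C2-C1 with a bond order of 0.23. Of the bonds already present, it shows C9-C1 with a bond order of 1.64 and C2-N6 with a bond order of 1.46. Along the path C7-C9 and C2-C1 change together. C7-C9 has made 27% of its change in bond order at the transition state, and C2-C1 has made 24% of its change in bond order. The two forming bonds have made 25% of their change in bond order on average, with a synchronicity of 0.95 at the transition state. C7-C9 and C2-C1 are about equally far along at the transition state. As to the position on the path, the blind forecast that the transition state would be early holds: this is an early transition state. Between the partners, partner A has given up 0.13 e of charge at the transition state, and partner B has taken up 0.13 e of charge at the transition state.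

Energies come next: here the level is B3LYP-D3(BJ)/def2-TZVP//B3LYP-D3(BJ)/def2-SVP in the gas phase, energies are told in electronic energy and a barrier is measured from the separated molecules, save where something else is named. For the overall change the calculation has a reaction energy of -66.8 kcal/mol at B3LYP-D3(BJ)/def2-TZVP//B3LYP-D3(BJ)/def2-SVP in the gas phase, in electronic energy, between the separate, relaxed molecules of the two sides. The climb can be split by the shape each partner must take up. The electronic distortion energy of partner B at B3LYP-D3(BJ)/def2-SVP in the gas phase, 6.2 kcal/mol, is smaller than that of partner A, 11.0 kcal/mol. The 11.0 kcal/mol of electronic energy to distort partner A, the 6.2 kcal/mol of electronic energy to distort partner B and the electronic interaction energy of -14.9 kcal/mol between them add up to the barrier of 2.3 kcal/mol in electronic energy above the separated molecules at B3LYP-D3(BJ)/def2-SVP in the gas phase. The barrier that this answer quotes is a 4.5 kcal/mol barrier at B3LYP-D3(BJ)/def2-TZVP//B3LYP-D3(BJ)/def2-SVP in the gas phase, in electronic energy, above the separated molecules. The blind forecast of 10.0 kcal/mol for the barrier in electronic energy above the separated molecules at B3LYP-D3(BJ)/def2-TZVP//B3LYP-D3(BJ)/def2-SVP in the gas phase turned out 5.5 kcal/mol too high. With the geometries unchanged, a better level, ωB97M-V/def2-TZVP, gives this step a reaction energy of -78.6 kcal/mol.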